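`C[C:2]1=[N:5][CH:1]=[CH:9][C:6]1(C)C`

I start with the ring of five atoms in which the bonds change at the saddle point: C2, N5, C1, C9, C6. The reactant is `C[C:2]1=[N:5][CH:1]=[CH:9][C:6]1(C)C`. I trace it. C2 carries a methyl group and a double bond to N5. N5 is singly bonded to C1. C1 is doubly bonded to C9. C9 is singly bonded to C6. C6 carries two methyl groups and is joined back to C2.

Now the product, `C[C-:2]=[N+:5]=[CH:1][CH:9]=[C:6](C)C`. It is an open chain. So one bond of the reactant is gone. C6-C2 breaks. That is the only bond between heavy atoms that is lost outright. What happens along the rest of the chain? C6-C9 rises to a double bond. C9-C1 drops to a single bond. C1-N5 rises to a double bond. C2 is drawn with a negative formal charge, N5 with a positive one. N5 now has a double bond on each side. C6 keeps its two methyl groups and ends the chain.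

I commit to that reading: one bond broken, three bonds changed in order, no new bond.

Next I need energies, and a convention for them. I fix it now: unless something else is named, an energy here is an electronic energy at B3LYP-D3(BJ)/def2-SVP in the gas phase, and a barrier is counted from the minimum at the reactant end of the path. The saddle point and the minima on both sides were optimised at B3LYP-D3(BJ)/def2-SVP; every other level is a single point on those geometries.

My questions are these. How high is the barrier for opening at C6-C2? How does that number change when the level changes? What does the open chain cost against the reactant?

The barriers come before anything else. For this ring opening the calculation gives the following: on the geometries optimised at B3LYP-D3(BJ)/def2-SVP, the saddle point's and those of the minima on both sides, the barrier in electronic energy above the minimum at the reactant end of the path in the gas phase comes to 56.7 kcal/mol at B3LYP/def2-SVP, 63.5 kcal/mol at M06-2X/def2-TZVP, 65.0 kcal/mol at ωB97M-V/def2-TZVP and 57.2 kcal/mol at B3LYP-D3(BJ)/def2-SVP.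

Then the energy of the open chain. At the geometry's own level the calculation gives a reaction energy of 38.7 kcal/mol in electronic energy between the minima at the two ends of the path at B3LYP-D3(BJ)/def2-SVP in the gas phase. With the dispersion term left off, it gives a reaction energy of 36.2 kcal/mol in electronic energy between the minima at the two ends of the path at B3LYP/def2-SVP//B3LYP-D3(BJ)/def2-SVP in the gas phase. The next functional gives a reaction energy of 45.3 kcal/mol in electronic energy between the minima at the two ends of the path at M06-2X/def2-TZVP//B3LYP-D3(BJ)/def2-SVP in the gas phase. The remaining one gives a reaction energy of 49.5 kcal/mol in electronic energy between the minima at the two ends of the path at ωB97M-V/def2-TZVP//B3LYP-D3(BJ)/def2-SVP in the gas phase.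

Now the shifts of the barrier against the geometry's own level, in the same order. According to the calculation, going from B3LYP-D3(BJ)/def2-SVP to B3LYP/def2-SVP//B3LYP-D3(BJ)/def2-SVP, in electronic energy in the gas phase, moves the barrier, counted from the minimum at the reactant end of the path, by 0.5 kcal/mol, which counts as about the same. For the second level, going from B3LYP-D3(BJ)/def2-SVP to M06-2X/def2-TZVP//B3LYP-D3(BJ)/def2-SVP, in electronic energy in the gas phase, raises the barrier, counted from the minimum at the reactant end of the path, by 6.3 kcal/mol. For the third level, going from B3LYP-D3(BJ)/def2-SVP to ωB97M-V/def2-TZVP//B3LYP-D3(BJ)/def2-SVP, in electronic energy in the gas phase, raises the barrier, counted from the minimum at the reactant end of the path, by 7.9 kcal/mol.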